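`COC(=O)C[N+:6](=[CH2:1])[O-:2].C[C:7](C(F)(F)F)=[CH2:4]`

Two bonds have to be made in this step, C1-C4 and O2-C7, and as drawn none has to be broken outright: `COC(=O)C[N+:6](=[CH2:1])[O-:2].C[C:7](C(F)(F)F)=[CH2:4]>>COC(=O)C[N:6]1[CH2:1][CH2:4][C@@:7](C)(C(F)(F)F)[O:2]1`. The step drawn here, read from left to right, is a 1,3-dipolar cycloaddition of a nitrone to an alkene.

On the left stand two molecules. The nitrone `COC(=O)C[N+:6](=[CH2:1])[O-:2]` has the methylene carbon C1 doubly bonded to N6, and N6 carries a formal positive charge, the oxygen O2 with a formal negative charge, and a side chain that ends in a methyl ester. The alkene `C[C:7](C(F)(F)F)=[CH2:4]` has a methylene end, C4, doubly bonded to C7, and C7 bears a methyl group and a trifluoromethyl group. C1 is joined to C4 and O2 to C7 in the drawing, so the chain of C1, N6 and O2 and the pair C4 and C7 close up into a ring of five atoms. In the product `COC(=O)C[N:6]1[CH2:1][CH2:4][C@@:7](C)(C(F)(F)F)[O:2]1` that ring runs through N6, C1, C4, C7 and O2, with O2 bonded back to N6. C1-N6 drops to a single bond, and C4-C7 drops to a single bond. N6 and O2 carry no formal charge in the product, and the ester side chain stays on N6.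

The drawing leaves open how high the path climbs and where on it the transition state falls. Those are matters for the calculation. The setting, unless another is named: electronic energy, B3LYP-D3(BJ)/def2-SVP, the gas phase, with a barrier measured from the complex of the two partners. This step's numbers are for its endo transition state, which lies above the exo one. Endo and exo go by the alkene's methyl group here, and not by its trifluoromethyl group. The bond orders are of Wiberg's kind, in the IAO basis. The path has a single stage.

How high is the barrier? The climb comes out as an 11.9 kcal/mol barrier in electronic energy above the complex of the two partners at B3LYP-D3(BJ)/def2-SVP in the gas phase. Beside it stands a 15.6 kcal/mol barrier in electronic energy above the complex of the two partners at ωB97M-V/def2-TZVP//B3LYP-D3(BJ)/def2-SVP in the gas phase.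

Where does the transition state lie? The transition state is reached at 43% of the stretch of the path in which the bonds change. The atoms to look at are C1 and C4, O2 and C7: once 43% of the stretch of the path in which the bonds change lies behind, the electronic energy at B3LYP-D3(BJ)/def2-SVP in the gas phase has come to 11.9 kcal/mol above the complex of the two partners; C1-C4 measures 2.13 Å (bond order 0.42), O2-C7 measures 2.18 Å (0.30).

How far have the forming bonds C1-C4 and O2-C7 come at the transition state? The two forming bonds have made 36% of their change in bond order at the transition state, on average: by that measure (under 40% early, over 60% late) it is early; where it lies on the way, in per cent of the stretch, is another measure.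

Back to the same four atoms, C1, C4, O2 and C7: once 96% of the stretch of the path in which the bonds change lies behind, the electronic energy at B3LYP-D3(BJ)/def2-SVP in the gas phase has come to 18.9 kcal/mol below the complex of the two partners; C1-C4 measures 1.56 Å (bond order 0.97), O2-C7 measures 1.60 Å (0.84).

The path goes on beyond the point at 96% of that stretch: the energy there is still 10.1 kcal/mol above the minimum at the product end of the path. The step as a whole carries a reaction energy that comes to -29.0 kcal/mol in electronic energy between the minima at the two ends of the path at B3LYP-D3(BJ)/def2-SVP in the gas phase.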